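Which groups sit on the reacting atoms? In `CO[c:3]1o[cH:8][cH:2][cH:5]1` the methoxy group stands on C3. C8 is the other ring carbon bonded to the ring oxygen, and it carries a hydrogen. In the partner `FC[CH:6]=[O:1]` the reacting atoms are those of the aldehyde group, C6 and O1.

What has to happen? The reaction as drawn is `CO[c:3]1o[cH:8][cH:2][cH:5]1.FC[CH:6]=[O:1]>>CO[C@:3]12O[C@H:8]([CH:2]=[CH:5]1)[O:1][C@@H:6]2CF`. C3-C6 forms and C8-O1 forms, and the ring oxygen ends up in a bridge between C3 and C8. In the old ring, C5-C2 rises to a double bond, while C3-C5 drops to a single bond and C2-C8 drops to a single bond. C6-O1 drops to a single bond as well. In both members the reacting atoms form a ring of six atoms at the transition state, and the shape is endo.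

What is changed? The other member has the partner `[O:1]=[CH:6]Cc1ccoc1`. The change stands next to a reacting atom, on the carbon attached to C6: that carbon bears fluorine in the fluoro member and a 3-furyl ring in the 3-furyl member.

What might that change do? The forecaster pictured the furan as an electron-rich diene. Its barrier would fall as the carbonyl partner became more electrophilic. Fluorine was expected to pull density from C6 and lower the empty orbital of the carbonyl. The forecaster thought the 3-furyl arm would do little to the carbonyl electronically. The forecaster reasoned that a weak contact between that ring and the diene might help the 3-furyl member. The forecaster judged that the pull of fluorine should outweigh this contact. The forecaster concluded that the fluoro member would have the lower barrier, and it guessed the size of the gap as well.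

Now the barriers. The level is ωB97M-V/def2-TZVP//B3LYP-D3(BJ)/def2-SVP in the gas phase, the energies are given in electronic energy and a barrier is counted from the separated molecules, unless something else is named. The blind forecast that the fluoro member would have the lower barrier holds: the barrier in electronic energy above the separated molecules at ωB97M-V/def2-TZVP//B3LYP-D3(BJ)/def2-SVP in the gas phase for the fluoro member, 22.0 kcal/mol, is lower than that for the 3-furyl member, 24.5 kcal/mol. Set side by side, the barrier in electronic energy above the separated molecules at ωB97M-V/def2-TZVP//B3LYP-D3(BJ)/def2-SVP in the gas phase of the fluoro member lies 2.5 kcal/mol below that of the 3-furyl member. For the size of that gap, the blind forecast of 2.0 kcal/mol for the gap by which the fluoro member would lie below the other, both barriers taken in electronic energy above the separated molecules at ωB97M-V/def2-TZVP//B3LYP-D3(BJ)/def2-SVP in the gas phase, came out 0.5 kcal/mol too small, which counts as a hit.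

How far have C3-C6 and C8-O1 come at each transition state? The bond orders are of Wiberg's kind, in the IAO basis, at B3LYP-D3(BJ)/def2-SVP. The two members are about the same in the mean share of their change in bond order that the two forming bonds have made, the share of its change in bond order that C3-C6 has made, the share of its change in bond order that C8-O1 has made and the synchronicity, all at the transition state.

Where on the path does the saddle point sit? The transition state is central in both members.

Where does the step end? The reaction energy in electronic energy between the separate, relaxed molecules of the two sides at ωB97M-V/def2-TZVP//B3LYP-D3(BJ)/def2-SVP in the gas phase for the fluoro member, -2.8 kcal/mol, is lower than that for the 3-furyl member, -1.7 kcal/mol.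

One look remains, at the energies of the geometry's own functional: the barrier in electronic energy above the separated molecules at B3LYP-D3(BJ)/def2-SVP in the gas phase for the 3-furyl member, 21.7 kcal/mol, is higher than that for the fluoro member, 18.7 kcal/mol.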